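On seeing `CO[B:6](OC)[C@H:1]1[CH:9]=[CH:5][C:8](F)=[CH:2]1>>CO[B:6](OC)[C@@H:9]1[CH:1]=[CH:2][C:8](F)=[CH:5]1`, the forecaster thought that the two ends had one and the same connectivity. As drawn, from left to right, this step is a [1,5]-sigmatropic shift of a boryl group around a cyclopentadiene ring. The two sides of this step are mirror images of one molecule, which a drawing without stereo marks does not show: the step is degenerate.

Read off the drawing, the ring has five atoms. C1 carries B6 and one hydrogen, and its ring neighbours are C9 and C2. The ring double bonds of the reactant are C9-C5 and C8-C2, and the fluorine stands on C8. B6 has three neighbours in the reactant: C1 and the oxygen atoms of two methoxy groups. In the product, B6 stands on C9, whose ring neighbours are C1 and C5. The ring double bonds of the product are C1-C2 and C5-C8, and the fluorine is still on C8. B6-C9 forms and B6-C1 breaks. Within the ring, C1-C2 rises to a double bond and C9-C5 drops to a single bond. At the fluorine-bearing carbon, C5-C8 rises to a double bond and C8-C2 drops to a single bond. The two methoxy groups stay on B6 throughout.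

From this comparison the forecaster reasoned that the step would be thermoneutral. It reasoned that the transition state would sit at the midpoint of the path. The forecaster pictured B6 bridging C1 and C9 symmetrically. The forecaster argued that the empty p orbital on boron would accept electron density from the developing allylic pi system. That acceptance should ease the loosening of the bond to C1. The forecaster thought that boron would ride over the edge between C1 and C9 as a three-center interaction and that it would stay attached. The forecaster reasoned that the two methoxy groups would donate lone-pair density into boron. Such donation should blunt the acceptor ability of boron somewhat and should raise the barrier. From these two effects the forecaster inferred a value for the free-energy barrier. The forecaster expected both boron-carbon distances to be stretched from the normal single-bond value at the bridged transition state. Symmetry should make the two distances equal.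

The calculation starts from the same two structures. The path runs in one stage, and the saddle point has a single imaginary frequency of 422i cm-1. Of the stretching of the two forming and breaking bonds in the imaginary mode, B6-C9 makes up 50%, and of the stretching of the two forming and breaking bonds in the imaginary mode, B6-C1 makes up 50%. Geometry comes next, beginning with the breaking bond. The calculation places a B6-C1 distance of 1.61 Å at the reactant end of the path and a B6-C1 distance of 1.82 Å at the transition state. The forecast of 2.02 Å for B6-C1 came out 0.20 Å too long. The other end of the path supplies a B6-C9 distance of 1.61 Å at the product end of the path, and the saddle point has a B6-C9 distance of 1.82 Å at the transition state. The forecast of 2.02 Å for B6-C9 came out 0.20 Å too long. B6-C9 at the transition state, 1.82 Å, and B6-C1, 1.82 Å, are about the same.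

Bonding at the saddle point is the next question. The charges are IAO charges and the bond orders are of Wiberg's kind, in the IAO basis, at B3LYP-D3(BJ)/def2-SVP. The structure there has B6-C9 with a bond order of 0.48 at the transition state and B6-C1 with a bond order of 0.48. The ring bonds next to the migrating group appear as C1-C2 with a bond order of 1.30 and C9-C5 with a bond order of 1.30. The two ring bonds at the fluorine-bearing carbon appear as C5-C8 with a bond order of 1.40 and C8-C2 with a bond order of 1.40. B6-C9 has covered 53% of the way to its product bond order, and B6-C1 has covered 47% of the way to its product bond order. On average the two forming and breaking bonds stand at 50% of their change in bond order. The blind forecast that the transition state would be central holds: the saddle point is central.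

The two ring carbons between which boron travels are worth a look as well. For the carbon that gives up boron, the path shows a charge of -0.26 e on C1 at the reactant end of the path and a charge of -0.19 e on C1 at the transition state. The carbon that takes up boron carries a charge of -0.13 e on C9 at the reactant end of the path and a charge of -0.19 e on C9 at the transition state.

Energies close the account. The level is ωB97M-V/def2-TZVP//B3LYP-D3(BJ)/def2-SVP in the gas phase, the energies are given in free energy (low modes after Grimme, 1 atm) and a barrier is counted from the minimum at the reactant end of the path, unless something else is named. The step comes with a 0.0 kcal/mol reaction energy in free energy (low modes after Grimme, 1 atm) between the minima at the two ends of the path at ωB97M-V/def2-TZVP//B3LYP-D3(BJ)/def2-SVP in the gas phase. The climb to the saddle point comes out as a barrier of 13.8 kcal/mol in free energy (low modes after Grimme, 1 atm) above the minimum at the reactant end of the path at ωB97M-V/def2-TZVP//B3LYP-D3(BJ)/def2-SVP in the gas phase. The blind forecast of 14.0 kcal/mol for the barrier in free energy (low modes after Grimme, 1 atm) above the minimum at the reactant end of the path at ωB97M-V/def2-TZVP//B3LYP-D3(BJ)/def2-SVP in the gas phase came out 0.2 kcal/mol too high, which counts as a hit.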